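`C[N+:8](C)([O-:9])[CH2:5][C:4]#[C:2]c1cccc(F)c1>>C[N:8](C)[O:9][C:2](c1cccc(F)c1)=[C:4]=[CH2:5]`

`C[N+:8](C)([O-:9])[CH2:5][C:4]#[C:2]C1CCCC1>>C[N:8](C)[O:9][C:2](C1CCCC1)=[C:4]=[CH2:5]`

Each of the two reactions drawn here, read from left to right, is a [2,3] shift of propargylamine N-oxides to O-allenyl hydroxylamines.

The same reacting core stands in the 3-fluorophenyl member and the cyclopentyl member: N8 carries two methyl groups and O9, and it is joined through the methylene carbon C5 to the alkyne carbons C4 and C2. Each reactant is a tertiary amine oxide, with a positive formal charge on N8 and a negative formal charge on O9. In both reactions the new bond C2-O9 forms and C5-N8 breaks. In the same step, as drawn, C2-C4 goes from a triple to a double bond and C4-C5 rises to a double bond. O9 stays attached to N8. The one group that is changed sits directly on C2, an atom that gains a bond: a 3-fluorophenyl group in one member and a cyclopentyl group in the other. The 3-fluorophenyl group is a benzene ring with a fluorine meta to its point of attachment. The cyclopentyl group is a saturated ring of five carbons. Each product is a neutral hydroxylamine in which N8 carries two methyl groups and O9, and O9 is bonded to C2 of an allene that ends in the methylene carbon C5.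

A barrier means, for both members, the height above the reactant at its lowest located minimum; a gap is called only where it is larger than 1.0 kcal/mol; electronic energy and the level B3LYP-D3(BJ)/def2-SVP apply to every barrier here; no structure is optimised anew in the solvent model: the geometries are the gas-phase ones.

The 3-fluorophenyl member's barrier stands at 12.3 kcal/mol and the cyclopentyl member's at 13.1 kcal/mol in the gas phase; the gap, 0.8 kcal/mol, is too close to call.

In a conductor-like polarizable continuum model of acetonitrile the calculation gives 16.5 kcal/mol for the 3-fluorophenyl member and 17.7 kcal/mol for the cyclopentyl member: the two lie 1.2 kcal/mol apart, and the 3-fluorophenyl member has the lower barrier.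

The barriers move by +4.2 kcal/mol for the 3-fluorophenyl member and by +4.6 kcal/mol for the cyclopentyl member between the gas phase and the conductor-like model of acetonitrile; taken as the cyclopentyl member's barrier less the 3-fluorophenyl member's, the gap is +0.8 kcal/mol in the gas phase and +1.2 kcal/mol in the conductor-like model of acetonitrile, a move of 0.4 kcal/mol.

Among 46 counted pairs that 36 reactions of the class form, the median size of a barrier's move is 2.7 kcal/mol, that of a gap's move 0.4 kcal/mol; 0.7 kcal/mol or less is the move of eight gaps in ten; 18 of the pairs have a gap that is called in the gas phase: in the conductor-like model of acetonitrile the order is kept in 14 of these, turned round in none and too close to call in 4; this pair is among those counted.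

When a further pair of the class is taken up, take the gap in the gas phase as the estimate of the gap in the conductor-like model of acetonitrile, usually to within 0.7 kcal/mol; a single barrier is another matter: its median move, 2.7 kcal/mol, is at least twice the gap's, 0.4 kcal/mol; how true the continuum model is lies outside these numbers.

The gap of this pair moves by 0.4 kcal/mol, which lies within the 0.7 kcal/mol that covers eight cases of ten; the order of the two is too close to call in the gas phase and called in the conductor-like model of acetonitrile, with the 3-fluorophenyl member the lower.

How often such an estimate holds was counted on some computed cases of the class; for further cases it may hold less often.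

B3LYP-D3(BJ)/def2-SVP puts the gas-phase barriers too low: on the same geometries ωB97M-V/def2-TZVP gives 21.8 kcal/mol for the 3-fluorophenyl member and 22.5 kcal/mol for the cyclopentyl member.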